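`FC(F)[C:6](=[CH2:9])[N-:7][N+:2]#[C:3]c1ccccc1>>FC(F)[C:6]1=[N:7][N:2]=[C:3](c2ccccc2)[CH2:9]1`

`CC(C)[C:6](=[CH2:9])[N-:7][N+:2]#[C:3]c1ccccc1>>CC(C)[C:6]1=[N:7][N:2]=[C:3](c2ccccc2)[CH2:9]1`

One class holds both reactions shown: taken from left to right as drawn, either one is a 1,5-electrocyclisation of an N-vinyl nitrile imine.

The two reactions differ in one group: the difluoromethyl member carries a difluoromethyl group on C6, and the isopropyl member carries an isopropyl group there. The left-hand side of each reaction is an open chain. Its methylene end, C9, is doubly bonded to C6; C6 is singly bonded to N7, which bears a formal negative charge; N7 is singly bonded to N2, which bears a formal positive charge; and N2 is triply bonded to C3, which carries the phenyl ring. The right-hand side of each reaction is a neutral five-membered ring. In both members C3-C9 forms and closes that ring, and no connection between two atoms is gone. C6-C9 drops to a single bond and N7-C6 rises to a double bond, while C3-N2 is triple on the left-hand side and double on the right-hand side. The formal charges on N7 and N2 are gone. On both sides of each reaction, the varied group is bonded directly to C6, an atom whose bonds change.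

Structures are not part of the comparison: reactants and products are the gas-phase ones in both media; reaction energies are ranked with their signs, the more negative being the lower, and not ranked at 1.0 kcal/mol or less apart; neither the kind of energy nor the level changes: each number is an electronic reaction energy at B3LYP-D3(BJ)/def2-SVP; a reaction energy is, for both members, the difference between the reactant and the product, each at its lowest located minimum, left-hand side subtracted from right-hand side. The difluoromethyl member's reaction energy in the gas phase amounts to -38.7 kcal/mol, the isopropyl member's to -39.9 kcal/mol; the difference comes to 1.2 kcal/mol, and the lower value belongs to the isopropyl member. Taken in a conductor-like polarizable continuum model of acetonitrile, the reaction energy is -41.7 kcal/mol in the difluoromethyl member's case and -44.3 kcal/mol in the isopropyl member's; the two differ by 2.6 kcal/mol, with the isopropyl member the lower. On paper, the isopropyl member's reaction forwards and the difluoromethyl member's backwards add up to an exchange, whose energy is the isopropyl member's reaction energy less the difluoromethyl member's. As the medium changes, the difluoromethyl member's reaction energy shifts by -3.0 kcal/mol, the isopropyl member's by -4.4 kcal/mol: the difference goes from -1.2 kcal/mol to -2.6 kcal/mol, a change of 1.4 kcal/mol. In this class, where 86 pairs of 59 reactions are counted, a pair's difference changes by a median of 0.5 kcal/mol, against 3.5 kcal/mol for a reaction energy alone, both as sizes; in eight pairs out of ten the change is 1.0 kcal/mol or less; a lower member is named in the gas phase in 54 pairs; in the conductor-like model of acetonitrile that member stays lower in 44, gives way in none, and the call is too close in 10; this pair was itself counted. Given a further pair from this class, the difference in the gas phase is kept as the estimate in the conductor-like model of acetonitrile, with 1.0 kcal/mol either way covering eight cases out of ten; of the 54 ranked pairs the ranking survives in 44; single reaction energies are shifted at least twice as much, 3.5 kcal/mol against 0.5 kcal/mol in the median; the accuracy of the continuum model is not what these counts test. In this pair the difference changes by 1.4 kcal/mol, outside the rule's 1.0 kcal/mol; the ranking is the same both times: the isopropyl member lies lower in the gas phase and in the conductor-like model of acetonitrile.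

How often such an estimate holds was counted on some computed cases of the class; for further cases it may hold less often.

On the same geometries the more reliable ωB97M-V/def2-TZVP gives gas-phase reaction energies of -50.5 kcal/mol for the difluoromethyl member and -51.3 kcal/mol for the isopropyl member.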